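Which groups sit on the reacting atoms of `[N-:3]=[N+:6]=[O:5].C[Si](C)(C)CC[C:8]#[CH:7]>>C[Si](C)(C)CC[c:8]1[n:3][n:6][o:5][cH:7]1`?

As drawn, from left to right, this step is a 1,3-dipolar cycloaddition of nitrous oxide to an alkyne.

What does each partner bring? Nitrous oxide, `[N-:3]=[N+:6]=[O:5]`, is a chain of three atoms and carries no further group: N3 stands at one end with the formal negative charge, N6 in the middle with the formal positive charge, and O5 at the other end. The alkyne, `C[Si](C)(C)CC[C:8]#[CH:7]`, has its triple bond between C7 and C8. C7 is the terminal carbon and bears one hydrogen. C8 bears a chain of two methylene groups, and the methylene further from C8 carries the trimethylsilyl group.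

What stands on the product side? `C[Si](C)(C)CC[c:8]1[n:3][n:6][o:5][cH:7]1` is a single molecule with a five-membered ring of C8, N3, N6, O5 and C7, and it carries no formal charges.

Which bonds are new, and which are gone? Two bonds form: O5-C7 at the carbon with the hydrogen, and N3-C8 at the carbon with the silyl chain. As drawn, no bond breaks. C7-C8 is a triple bond on the left and a ring bond on the right; O5-N6 and N6-N3 are double bonds on the left and ring bonds on the right.

The two levels differ in how the energy is computed, not in the structures: the geometries are those of B3LYP-D3(BJ)/def2-SVP; a reaction energy is the difference between the separate, relaxed molecules of the two sides; the energies are electronic, in the gas phase.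

This step's reaction energy is -42.2 kcal/mol at M06-2X/def2-TZVP and -45.4 kcal/mol at ωB97M-V/def2-TZVP; the shift is -3.2 kcal/mol.

Over 56 counted steps of this class, the shift has a median of -3.4 kcal/mol, eight of ten from -3.9 kcal/mol to -3.1 kcal/mol; among those counted, this step lies inside that span.

For a further step of this class, its reaction energy at M06-2X/def2-TZVP less 3.4 kcal/mol stands for the one at ωB97M-V/def2-TZVP; 0.5 kcal/mol is the margin, as far as that span reaches from the median; such a margin covers the move from one level to the other and says nothing of the error left at the second.

Worked on this step, -42.2 kcal/mol less 3.4 kcal/mol makes -45.6 kcal/mol; at ωB97M-V/def2-TZVP the calculation gives -45.4 kcal/mol; the two values lie 0.2 kcal/mol apart, inside the margin.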